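`CO[C:3]1=[CH:6][C@@H:9](OC(C)(C)C)[C:2]1=O`

Which bonds have to be made and broken between C2, C3, C6 and C9 in this reaction? Here it is as drawn: `CO[C:3]1=[CH:6][C@@H:9](OC(C)(C)C)[C:2]1=O>>CO[C:3](/[CH:6]=[CH:9]/OC(C)(C)C)=[C:2]=O`.

As drawn, from left to right, this step is an electrocyclic ring opening of a cyclobutenone to a vinylketene.

Start on the left, and you will find one molecule with a four-membered ring. Follow the ring around and you pass through C2, C3, C6 and C9, then back to C2. What does each of these atoms carry? C2 is the carbonyl carbon: it has a double bond to its oxygen and single bonds to C3 and C9. C3 carries a methoxy group, attached through its oxygen, and has a double bond to C6. C6 carries one hydrogen. C9 carries one hydrogen and a tert-butoxy group, also attached through oxygen, and it is the one stereocentre in the molecule.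

Now take the bonds one at a time. Which bond breaks? C2-C9 breaks, the ring bond between the carbonyl carbon and the carbon that bears the tert-butoxy group, and the ring opens. What happens to the other three ring bonds? C2-C3 rises to a double bond. C6-C9 rises to a double bond. C3-C6 drops to a single bond. Do you see any bond form between atoms that were apart on the left? There is none, and no hydrogen or substituent changes its atom, which makes reactant and product isomers.

What is new on the right? You now have an open chain in which C2 has double bonds to both C3 and its oxygen, the ketene unit, with the methoxy group on C3. The new alkene C6-C9 is drawn trans, with C3 and the tert-butoxy group on opposite sides, and C9 is no longer a stereocentre.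

B3LYP-D3(BJ)/def2-SVP for energies, geometries and harmonic frequencies alike, an ideal gas at 298.15 K and 1 atm; in this class one molecule passes through the saddle point, and barriers count from the reactant at its lowest located minimum.

The Gibbs free energy of activation is the electronic barrier plus the changes in zero-point energy and thermal enthalpy, plus the entropy term, which is minus the temperature times the change in entropy.

This reaction's barrier: 24.6 kcal/mol in electronic energy, 22.3 kcal/mol in free energy; the correction is -2.3 kcal/mol.

One molecule keeps its translation and nearly all its rotation: the entropy term alone comes to -0.6 kcal/mol.

Four in five of 606 counted reactions of the class show a correction from -2.4 kcal/mol to -1.3 kcal/mol, median -1.8 kcal/mol; here it lies inside that range.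

What to try on a further reaction of the class: take off 1.8 kcal/mol, allow a margin of 0.6 kcal/mol; at least four cases in five stayed inside that.

24.6 kcal/mol less 1.8 kcal/mol leaves 22.8 kcal/mol; computed: 22.3 kcal/mol; the gap, 0.5 kcal/mol, lies inside the margin.

How often such an estimate holds was counted on some computed cases of the class; for further cases it may hold less often.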